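`CO[c:7]1nc[cH:3][n:9][n:2]1.Fc1ccc(C[C:5]#[CH:1])cc1`

A methoxy group sits on C7 of the triazine ring, and a methylene carrying a para-fluorophenyl ring sits on C5 of the alkyne: `CO[c:7]1nc[cH:3][n:9][n:2]1.Fc1ccc(C[C:5]#[CH:1])cc1>>CO[c:7]1nc[cH:3][c:5](Cc2ccc(F)cc2)[cH:1]1.[N:9]#[N:2]`. The step drawn here, read from left to right, is a Diels-Alder reaction of a triazine or pyridazine with an alkyne in which dinitrogen leaves in the same kinetic step. From the saddle point the path followed at this level leads down to the aromatic ring and dinitrogen and passes the bicyclic adduct's geometry without stopping at a minimum. The triazine is `CO[c:7]1nc[cH:3][n:9][n:2]1`, a six-membered ring of three nitrogens and three carbons. C7 has N2 and an unlabelled ring nitrogen beside it. C3, across the ring from C7, bears one hydrogen and has N9 and an unlabelled ring carbon beside it, and N9 and N2 are bonded to each other. The alkyne is `[CH:1]#[C:5]Cc1ccc(F)cc1`: its triple bond joins C5, which bears the methylene, to C1, the terminal carbon with its one hydrogen. Two bonds form, C7-C1 and C3-C5, and these tie the two alkyne carbons to the opposite ring atoms C7 and C3. Two bonds break, C7-N2 and N9-C3, and N2 and N9 leave the ring as dinitrogen, `[N:9]#[N:2]`. The new ring is the six-membered ring of the pyridine `CO[c:7]1[cH:1][c:5](Cc2ccc(F)cc2)[cH:3]cn1`, with one nitrogen, and C1 and C5 stand in it where N2 and N9 stood. In it C7 bears the methoxy group and is bonded to C1, C1 bears a hydrogen, C5 bears the methylene and is bonded to C3, and C3 bears a hydrogen. The geometries come from B3LYP-D3(BJ)/def2-SVP; the barriers, electronic energies in the gas phase, count from the separated molecules. This step's barrier is 32.0 kcal/mol at B3LYP/def2-SVP and 21.1 kcal/mol at B3LYP-D3(BJ)/def2-SVP: it moves by -10.9 kcal/mol. Computed alike, 296 steps of its class show a median move of -10.0 kcal/mol; between -11.9 kcal/mol and -8.5 kcal/mol fall eight of ten moves: this step lies inside that span. Take the barrier at B3LYP/def2-SVP of a next step computed alike and add the median of its class; the barrier at B3LYP-D3(BJ)/def2-SVP should lie within 1.9 kcal/mol of that: it held in eight of ten or more of these steps. This step's own barriers, 32.0 kcal/mol at B3LYP/def2-SVP and 21.1 kcal/mol at B3LYP-D3(BJ)/def2-SVP, differ by 10.9 kcal/mol; after the median is added the sum, 22.0 kcal/mol, stands 0.9 kcal/mol away, within the allowance. The 296 steps counted include this step.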